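In `O=C1CC[N+:2](=[CH2:7])[N-:5]1.COC[C:1]#[CH:6]>>COC[C:1]1=[CH:6][N:5]2C(=O)CC[N:2]2[CH2:7]1`, the methoxymethyl group sits on C1 of the alkyne, while C6 carries only a hydrogen. On the other partner, N2 has a formal positive charge and bears the methylene carbon C7, and N5 has a formal negative charge and stands next to the carbonyl carbon. That molecule's ring has five members. What must change? Two bonds form, C7-C1 and N5-C6, while C1-C6 drops to a double bond and C7-N2 drops to a single bond.

The step drawn here, read from left to right, is a 1,3-dipolar cycloaddition of an azomethine imine to an alkyne.

Can the structures alone say how hard this is? The forecaster reasoned that the carbonyl group would stabilise the charge on N5 only in part. The forecaster thought the methylene end a good electrophilic site. The forecaster judged the alkyne essentially unactivated. It reasoned that the methoxymethyl group would neither speed nor impede the addition. The forecaster inferred a figure for the barrier from these points. The forecaster reasoned that pi bonds would give way to new sigma bonds and that the charge separation of the dipole would be quenched. It expected the reaction to run downhill.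

A number needs a convention before it means anything. Unless something else is named, barriers are counted from the separated molecules and given in electronic energy, in the gas phase, at ωB97M-V/def2-TZVP//B3LYP-D3(BJ)/def2-SVP. The saddle point carries an 8.4 kcal/mol barrier at ωB97M-V/def2-TZVP//B3LYP-D3(BJ)/def2-SVP in the gas phase, in electronic energy, above the separated molecules. Concerning the height of the climb, the blind forecast of 17.0 kcal/mol for the barrier in electronic energy above the separated molecules at ωB97M-V/def2-TZVP//B3LYP-D3(BJ)/def2-SVP in the gas phase lies 8.6 kcal/mol over the calculated value.

Is that the whole answer? What does zero-point energy do to the figure? With it the saddle point carries a 9.8 kcal/mol barrier at ωB97M-V/def2-TZVP//B3LYP-D3(BJ)/def2-SVP in the gas phase, in electronic energy with zero-point energy, above the separated molecules. The enthalpy of activation is the difference in heat content between the saddle point and the starting molecules, with zero-point and thermal terms added to the electronic energy. That kind of energy brings a 9.2 kcal/mol barrier at ωB97M-V/def2-TZVP//B3LYP-D3(BJ)/def2-SVP in the gas phase, in enthalpy, above the separated molecules.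

And free energy? The climb then comes out as a 22.6 kcal/mol barrier at ωB97M-V/def2-TZVP//B3LYP-D3(BJ)/def2-SVP in the gas phase, in free energy (harmonic, 1 atm), above the separated molecules. Does the treatment of the low modes matter? The calculation has a 23.1 kcal/mol barrier at ωB97M-V/def2-TZVP//B3LYP-D3(BJ)/def2-SVP in the gas phase, in free energy (low modes after Grimme, 1 atm), above the separated molecules. The standard state is one choice still open. Another standard state brings a 20.8 kcal/mol barrier at ωB97M-V/def2-TZVP//B3LYP-D3(BJ)/def2-SVP in the gas phase, in free energy (harmonic, 1 M), above the separated molecules. Treating the low modes after Grimme there brings a 21.2 kcal/mol barrier at ωB97M-V/def2-TZVP//B3LYP-D3(BJ)/def2-SVP in the gas phase, in free energy (low modes after Grimme, 1 M), above the separated molecules.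

From where should the count start? The two partners also form a complex, and that zero yields a 16.5 kcal/mol barrier at ωB97M-V/def2-TZVP//B3LYP-D3(BJ)/def2-SVP in the gas phase, in electronic energy, above the complex of the two partners. In free energy the same zero yields a 19.1 kcal/mol barrier at ωB97M-V/def2-TZVP//B3LYP-D3(BJ)/def2-SVP in the gas phase, in free energy (harmonic, 1 atm), above the complex of the two partners. How far apart do the two zeros lie? Counted from the complex of the two partners the barrier in electronic energy at B3LYP-D3(BJ)/def2-SVP in the gas phase is 10.6 kcal/mol higher than counted from the separated molecules. One caution: in a basis of this size each partner borrows the other's basis functions once the two are close, which lowers the complex and the transition state by a few kcal/mol against the separated molecules (basis-set superposition).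

Where does the step lead? The path delivers a reaction energy of -52.5 kcal/mol at ωB97M-V/def2-TZVP//B3LYP-D3(BJ)/def2-SVP in the gas phase, in electronic energy, between the minima at the two ends of the path. The calculation also has a reaction energy of -52.4 kcal/mol at B3LYP-D3(BJ)/def2-SVP in the gas phase, in electronic energy, between the minima at the two ends of the path. The two sides show a reaction energy of -60.6 kcal/mol at ωB97M-V/def2-TZVP//B3LYP-D3(BJ)/def2-SVP in the gas phase, in electronic energy, between the separate, relaxed molecules of the two sides. The blind forecast of -52.0 kcal/mol for the reaction energy in electronic energy between the separate, relaxed molecules of the two sides at ωB97M-V/def2-TZVP//B3LYP-D3(BJ)/def2-SVP in the gas phase lies 8.6 kcal/mol over the calculated value.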